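`C[C:1](C)=[O+:2][O-:8].[OH2:4]>>C[C:1](C)([O:2][OH:8])[OH:4]`

`C[C:1](C)=[O+:2][O-:8].CC[OH:4]>>CC[O:4][C:1](C)(C)[O:2][OH:8]`

The two reactions shown share their class: either one, taken from left to right as drawn, is an addition of the O-H bond of a single water or alcohol molecule across a carbonyl oxide, computed in the gas phase.

The hydrogen member and the ethyl member share their carbonyl oxide: C1 carries two methyl groups and a double bond to the positively charged O2, and O2 carries the negatively charged O8. Beside it on the left-hand side stands one other molecule, water in the hydrogen member and ethanol in the ethyl member. The right-hand side of each reaction is a single neutral molecule in which C1 bears both O2 and O4. The new bonds there are C1-O4 and O8-H4. The O4-H4 bond is gone, C1-O2 drops to a single bond, and the formal charges on O2 and O8 have disappeared. One group is changed between the members: a hydrogen atom in the hydrogen member, an ethyl group in the ethyl member. It sits directly on O4, an atom whose bonds change, on both sides of the reaction. Its neighbour on O4 is H4 on the left-hand side and C1 on the right-hand side.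

Reaction energies are ranked with their signs, the more negative being the lower, and not ranked at 1.0 kcal/mol or less apart; one definition serves both members: right-hand side less left-hand side, taken between the separate, relaxed molecules of the two sides; the level B3LYP-D3(BJ)/def2-SVP and the gas phase are common to the four reaction energies; reactants and products keep the structures optimised at B3LYP-D3(BJ)/def2-SVP, where their harmonic frequencies are computed as well; free energy is meant at 298.15 K, with each molecule as an ideal gas at 1 atm; a product that is one molecule has less free motion than the two reactants had, and only the free energy counts that loss of entropy.

The hydrogen member has a reaction energy of -44.1 kcal/mol in electronic energy, the ethyl member one of -43.3 kcal/mol: too close to call, the difference being 0.8 kcal/mol.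

In free energy the hydrogen member shows a reaction energy of -29.1 kcal/mol, the ethyl member one of -27.9 kcal/mol; the hydrogen member's reaction energy is the lower of the two, by 1.2 kcal/mol.

Run the ethyl member's reaction forwards and the hydrogen member's backwards, on paper: the energy of that exchange is the ethyl member's reaction energy less the hydrogen member's.

On going from electronic energy to free energy the reaction energy of the hydrogen member shifts by +15.0 kcal/mol, the one of the ethyl member by +15.4 kcal/mol; with its sign, the difference is +0.8 kcal/mol before and +1.2 kcal/mol after the change, 0.4 kcal/mol apart.

Within the class (132 counted pairs from 95 reactions), the median sizes are 15.4 kcal/mol for the shift of a reaction energy and 0.7 kcal/mol for the change of a difference; in eight pairs out of ten the change stays at 1.6 kcal/mol or less; a lower member is named in electronic energy in 87 pairs; in free energy that member stays lower in 79, gives way in 1, and the call is too close in 7; this pair is one of the pairs counted for the class.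

For one more pair from the class, the difference in electronic energy serves as the estimate in free energy, to within 1.6 kcal/mol eight times out of ten; in 79 of the 87 ranked pairs the lower member stays the same; for a single reaction energy the median shift is 15.4 kcal/mol: at least twice a difference's 0.7 kcal/mol; what is measured is the change of the kind of energy, not the error of the harmonic treatment.

For this pair the rule is off by 0.4 kcal/mol, a miss within the 1.6 kcal/mol that covers eight pairs in ten; no ranking can be given in electronic energy; in free energy the hydrogen member is the lower.

How often such an estimate holds was counted on some computed cases of the class; for further cases it may hold less often.

On the same geometries the more reliable ωB97M-V/def2-TZVP gives electronic reaction energies of -42.4 kcal/mol for the hydrogen member and -43.8 kcal/mol for the ethyl member. By those values the ethyl member has the lower reaction energy. In free energy, by the same corrections as above, they become -27.4 kcal/mol for the hydrogen member and -28.4 kcal/mol for the ethyl member, so there the two reaction energies are too close to rank.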